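`C[C:8](C)([C-:2]=[NH2+:9])/[C:3](N)=C\N`

Two methyl groups sit on C8, an amino group sits on C3, and two hydrogens sit on N9 in the reaction as drawn: `C[C:8](C)([C-:2]=[NH2+:9])/[C:3](N)=C\N>>C[C:8](C)=[C:2](/[C:3](N)=C\N)[NH2:9]`.

The steps of one class all share one pattern of changing bonds between the same elements; in this step a carbon-carbon bond forms, a carbon-carbon bond breaks, a carbon-carbon single bond becomes a double bond and a carbon-nitrogen double bond becomes a single bond; the members are steps that start from one molecule, taken from a public data set and computed anew.

The sorting looks at the changing bonds and at which of them share an atom, at nothing beyond in the molecule; the members hold up to 10 non-hydrogen atoms.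

What is the reactant? It is an open chain, neutral overall, built around the quaternary carbon C8, which holds both methyl groups, C2 and C3. C2 bears no hydrogen and carries a formal negative charge. It is double-bonded to N9, which carries a formal positive charge. C3 is one carbon of a carbon-carbon double bond, and the other end of that double bond bears a second amino group and one hydrogen.

Which bonds change? C3 is bonded to C8 in the reactant and to C2 in the product: C3-C8 breaks and C2-C3 forms. In the same step C2-N9 drops to a single bond and C2-C8 rises to a double bond. At the saddle point C2, C3 and C8 form a three-membered ring, and N9 lies outside it.

What is new in the product? The formal charges on C2 and N9 are gone. C2 now bears the amino group of N9, the new bond to C3 and a double bond to C8, and C8 bears that double bond and its two methyl groups.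

Both barriers are electronic energies in the gas phase, counted from the minimum at the reactant end of the path, on geometries from B3LYP-D3(BJ)/def2-SVP.

+0.6 kcal/mol: by so much this step's barrier moves from B3LYP/def2-SVP, 23.7 kcal/mol, to B3LYP-D3(BJ)/def2-SVP, 24.3 kcal/mol.

For that change the class's median is +0.2 kcal/mol over 137 steps computed alike; eight of ten lie between -0.4 kcal/mol and +0.6 kcal/mol; this step lies at the upper edge of that span.

In the median the class hardly moves, by +0.2 kcal/mol: what matters is the allowance; the barrier at B3LYP-D3(BJ)/def2-SVP of a next step computed alike is estimated by its barrier at B3LYP/def2-SVP with the class's median added, give or take 0.6 kcal/mol: it held in eight of ten or more of these steps.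

Two distances for this step: 0.6 kcal/mol between its barriers at B3LYP/def2-SVP and at B3LYP-D3(BJ)/def2-SVP as they stand, 0.4 kcal/mol once the median is added (23.9 kcal/mol): the latter is within the allowance.

This step is one of the 137 steps counted.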